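`O=[C:8]([CH:3]=[N+:4]=[N-:5])[CH2:2]c1ccccn1>>[N:5]#[N:4].O=[C:8]=[CH:3][CH2:2]c1ccccn1`

`O=[C:8]([CH:3]=[N+:4]=[N-:5])[CH2:2]C1OCCO1>>[N:5]#[N:4].O=[C:8]=[CH:3][CH2:2]C1OCCO1`

Taken from left to right as drawn, the one reaction is a Wolff rearrangement and so is the other.

Same core in both reactions: the left-hand side is one diazo ketone, with the carbonyl carbon C8 bonded to the methylene carbon C2 and to the diazo carbon C3. C3 carries the chain N4 and N5, with a formal plus on N4 and a formal minus on N5. The right-hand side is two molecules each time: dinitrogen, built from N4 and N5, and a ketene. Now compare the two sides, once for both the 2-pyridyl member and the 1,3-dioxolan-2-yl member. C2-C3 forms, a bond the left-hand side doesn't have. C2-C8 breaks, and C3-N4 breaks. C8-C3 rises to a double bond. N4-N5 is drawn double on the left and triple on the right. The one thing changed is the group on C2. In the 2-pyridyl member that group is a pyridine ring, attached through the ring carbon next to the ring nitrogen. In the 1,3-dioxolan-2-yl member it is a five-membered ring, attached through the carbon between its two oxygens. On each side of both reactions the group sits on C2 itself, an atom whose bonds change.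

The same structures, optimised at B3LYP-D3(BJ)/def2-SVP, are used for both kinds of energy, and the harmonic frequencies come from that level; for both members the reaction energy is taken between the separate, relaxed molecules of the two sides, right-hand side less left-hand side; lower means more negative or less positive, and a lower member is named only where the two differ by more than 1.0 kcal/mol; the reaction energies compared come from the single level B3LYP-D3(BJ)/def2-SVP, for the gas phase; free energy is meant at 298.15 K, with each molecule as an ideal gas at 1 atm; two product molecules have more free motion than the one reactant had, and only the free energy counts that gain of entropy.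

In electronic energy the reaction energy of the 2-pyridyl member is -19.5 kcal/mol and that of the 1,3-dioxolan-2-yl member -23.7 kcal/mol: a difference of 4.2 kcal/mol, and the 1,3-dioxolan-2-yl member lies lower.

The reaction energies in free energy are -32.9 kcal/mol (the 2-pyridyl member) and -36.0 kcal/mol (the 1,3-dioxolan-2-yl member), so that the 1,3-dioxolan-2-yl member lies 3.1 kcal/mol lower.

Subtracting the 2-pyridyl member's reaction energy from the 1,3-dioxolan-2-yl member's gives the energy of a formal exchange: the 1,3-dioxolan-2-yl member's reaction forwards, the 2-pyridyl member's backwards.

As the kind of energy changes, the 2-pyridyl member's reaction energy shifts by -13.4 kcal/mol, the 1,3-dioxolan-2-yl member's by -12.3 kcal/mol; that takes the difference from -4.2 kcal/mol to -3.1 kcal/mol: a change of 1.1 kcal/mol.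

For this class the count runs over 135 pairs, which draw on 108 reactions: one reaction energy shifts by 12.5 kcal/mol and a pair's difference by 0.4 kcal/mol (median sizes); in eight pairs out of ten the difference changes by 0.7 kcal/mol at most; for the 63 pairs that can be ranked in electronic energy, the ranking in free energy is the same in 48, reversed in none and too close to call in 15; this pair is part of that count.

For one more pair from the class, the difference in electronic energy serves as the estimate in free energy, to within 0.7 kcal/mol eight times out of ten; the ranking is kept in 48 of 63 ranked pairs; one reaction energy alone shifts by 12.5 kcal/mol in the median, at least double the 0.4 kcal/mol of a difference; the counts compare one setting with the other and give no verdict on the harmonic treatment.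

This pair's own difference changes by 1.1 kcal/mol between the two settings, outside the rule's 0.7 kcal/mol; in electronic energy as in free energy, the lower reaction energy belongs to the 1,3-dioxolan-2-yl member.

How often such an estimate holds was counted on some computed cases of the class; for further cases it may hold less often.

The electronic reaction energies are better taken from ωB97M-V/def2-TZVP, which on the same geometries gives -31.5 kcal/mol for the 2-pyridyl member and -35.3 kcal/mol for the 1,3-dioxolan-2-yl member.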